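For the step `C[c:10]1[n:6][n:11][cH:2][n:4][n:7]1.COC(=O)[CH:5]=[CH2:9]>>COC(=O)[C@@H:5]1[C@:10]2(C)[N:6]=[N:11][C@@H:2]([N:4]=[N:7]2)[CH2:9]1`, which bonds are made and which are broken, what structure results, and how high is the barrier?

Two bonds have to be made, C10-C5 and C2-C9, and no bond has to break outright: every other change is a change of bond order. The six-membered ring of `C[c:10]1[n:6][n:11][cH:2][n:4][n:7]1` holds four nitrogen atoms and two carbon atoms, in the order C10, N6, N11, C2, N4, N7. C10 carries a methyl group and C2 carries a hydrogen, and two nitrogen atoms separate these carbons on each side of the ring. In `[CH2:9]=[CH:5]C(=O)OC`, C5 bears the ester group, C9 is the methylene end, and a double bond joins them. C5, the carbon with the ester group, bonds to C10, the carbon with the methyl group, and C9 bonds to C2. In the product, C10 and C2 each have four single bonds, so C10-N6, C10-N7, N11-C2 and N4-C2 each drop to a single bond. N6-N11 rises to a double bond, and N7-N4 rises to a double bond. C5-C9 drops to a single bond. The product `COC(=O)[C@H:5]1[CH2:9][C@H:2]2[N:11]=[N:6][C@:10]1(C)[N:7]=[N:4]2` is therefore a bicycle with C10 and C2 as bridgeheads, linked by three bridges of two atoms each: N6 and N11, N7 and N4, C5 and C9. Any two of these bridges close a six-membered ring, and C5, C10 and C2 are stereocentres.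

Each number in a solvent rests on single points at the gas-phase geometries, in electronic energy at B3LYP-D3(BJ)/def2-SVP, and is set against the gas phase; the barrier is counted from the complex of the two partners; up to 0.5 kcal/mol counts as about the same. The calculation finds a barrier of 17.1 kcal/mol in the gas phase. The ester group stays on C5 and the methyl group stays on C10 throughout the step. The conductor-like model lowers the barrier by 1.6 kcal/mol in acetonitrile and lowers it by 0.9 kcal/mol in toluene. C2 keeps its hydrogen in the product. SMD lowers the barrier by 0.5 kcal/mol in acetonitrile and raises it by 0.9 kcal/mol in toluene: the first counts as about the same as in the gas phase. Between the conductor-like model and SMD the barrier differs most for toluene: by 1.8 kcal/mol, SMD's being the higher. By charge is meant the IAO charge. The labelled atoms are, as drawn, the ring atoms C10, N6, N11, C2, N4 and N7 of `C[c:10]1[n:6][n:11][cH:2][n:4][n:7]1` and the two alkene carbons C5 and C9 of `[CH2:9]=[CH:5]C(=O)OC`; at them C10-C5 and C2-C9 form, C5-C9, C10-N6, C10-N7, N11-C2 and N4-C2 drop to single bonds, and N6-N11 and N7-N4 rise to double bonds. Signs aside, the labelled atoms bear about as much charge at the transition state as at the reactant end of the path. Take 100 steps computed alike whose labelled atoms bear about as much charge, signs aside, at the transition state: acetonitrile in the conductor-like model lowers the barrier in 54 of them, leaves it about the same in 33 and raises it in 13; this step is among the 54 with the lower barrier; in SMD acetonitrile leaves this step's barrier about the same.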